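One group differs, and I fix on that. `CC(C)O[C@@H:1]1[C:7](C)=[CH:6][S:8]1` has an isopropoxy group on C1; `CC(C)[C@@H:1]1[C:7](C)=[CH:6][S:8]1` has an isopropyl group on C1. In the isopropoxy member an oxygen atom is bonded to C1, in the isopropyl member a carbon atom. Everything else is identical: the methyl group on C7, the hydrogen on C6, the sulfur S8. Both molecules carry a ring of four atoms.

Now the step. I write it for the isopropoxy member: `CC(C)O[C@@H:1]1[C:7](C)=[CH:6][S:8]1>>CC(C)O/[CH:1]=[C:7](\C)[CH:6]=[S:8]`. And I write it for the isopropyl member: `CC(C)[C@@H:1]1[C:7](C)=[CH:6][S:8]1>>CC(C)/[CH:1]=[C:7](\C)[CH:6]=[S:8]`. S8-C1 breaks and the ring opens. S8-C6 rises to a double bond, C7-C1 rises to a double bond, and C6-C7 drops to a single bond. That settles where the change sits: directly on C1, a reacting atom that loses its bond to S8.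

Three things are open. How high is the barrier with each group? How long is S8-C1 at each transition state? Where does each step end?

I take the barrier now, and I need the convention for it. Here the level is ωB97M-V/def2-TZVP//B3LYP-D3(BJ)/def2-SVP in the gas phase, energies are told in electronic energy and a barrier is measured from the reactant at its lowest located minimum, save where something else is named. With that fixed, I compare the two groups on C1. From the isopropoxy member to the isopropyl member the barrier in electronic energy above the reactant at its lowest located minimum at ωB97M-V/def2-TZVP//B3LYP-D3(BJ)/def2-SVP in the gas phase goes up by 14.6 kcal/mol, from 14.4 kcal/mol to 29.0 kcal/mol.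

Now each transition state. I keep to the one bond drawn as breaking, S8-C1. How long has it become in each member? S8-C1 at the transition state of the isopropoxy member, 2.47 Å, is shorter than that bond at the transition state of the isopropyl member, 2.51 Å.

A length is one view, and I want the bond's progress as well. By bond order is meant the Wiberg bond order in the IAO basis, at B3LYP-D3(BJ)/def2-SVP. How far has S8-C1 come in each member? The share of its change in bond order that S8-C1 has made at the transition state of the isopropoxy member, 52%, and that at the transition state of the isopropyl member, 50%, are about the same.

Where on the path do the two saddle points stand? The transition state is central in both members.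

I move on to the end of each step, the open-chain product. The reaction energy in electronic energy between the reactant and the product, each at its lowest located minimum at ωB97M-V/def2-TZVP//B3LYP-D3(BJ)/def2-SVP in the gas phase for the isopropoxy member, -9.6 kcal/mol, is lower than that for the isopropyl member, -2.3 kcal/mol.

One check remains, on the barriers. The barrier in electronic energy above the reactant at its lowest located minimum at B3LYP-D3(BJ)/def2-SVP in the gas phase for the isopropoxy member, 8.8 kcal/mol, is lower than that for the isopropyl member, 23.4 kcal/mol.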